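Notes to self on the rearrangement `CS[C:4]([S:2][CH2:9][CH:3]=[CH2:7])=[CH2:5]>>CS[C:4](=[S:2])[CH2:5][CH2:7][CH:3]=[CH2:9]`. Start from what is drawn. The reactant `[CH2:7]=[CH:3][CH2:9][S:2][C:4](=[CH2:5])SC` has a carbon, C4, that carries two sulfur atoms and a terminal methylene, C5. One sulfur bears only a methyl group and takes no part in the bond changes. The other sulfur, S2, bears an allyl group: the methylene C9 on sulfur, then C3, then the terminal methylene C7. Counting round from C5 through C4, S2, C9 and C3 to C7 gives six atoms, and these are the reacting atoms.

What has to happen to reach `[CH2:9]=[CH:3][CH2:7][CH2:5][C:4](=[S:2])SC`? C5-C7 forms and S2-C9 breaks. C4-S2 rises to a double bond, and C5-C4 drops to a single bond. In the allyl part C9-C3 rises to a double bond, and C3-C7 drops to a single bond. The reacting atoms form a ring of six atoms at the transition state, and its shape is a chair.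

Now what one would expect from the structures alone. The forecaster reasoned that a shift of this kind should pass through a single cyclic transition state with no intermediate, so the path should run in one stage. It reasoned that the carbon-sulfur single bond is long and weak, and that the thiocarbonyl group being made should be a comfortable product. The forecaster thought the methylthio group on C4 would support the growing thiocarbonyl character, and that this should trim the barrier it estimated. The forecaster argued that the carbon-sulfur bond should stretch readily, so S2-C9 was expected to change before C5-C7. The forecaster judged the reaction to be exothermic, so the transition state should lie on the early side.

Conventions before any numbers: barriers are counted from the minimum at the reactant end of the path; unless something else is named they are given in electronic energy, in the gas phase, at B3LYP-D3(BJ)/def2-SVP. Also, by bond order is meant the Wiberg bond order in the IAO basis, by charge the IAO charge.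

Now walk the path from the reactant end. The thing to look at on the way up is how far apart C5 and C7 still stand, and what S2 still has of C9. In the calculation, 25% into the stretch of the path in which the bonds change, the electronic energy at B3LYP-D3(BJ)/def2-SVP in the gas phase stands at 11.8 kcal/mol above the minimum at the reactant end of the path; C5-C7 is 2.47 Å long (bond order 0.14), S2-C9 is 2.06 Å long (0.77).

Next question: where does the top come? On the same scale, the transition state comes at 46% of the stretch of the path in which the bonds change. The height of that top comes out as a barrier of 16.2 kcal/mol in electronic energy above the minimum at the reactant end of the path at B3LYP-D3(BJ)/def2-SVP in the gas phase. A single point on the same geometry has a barrier of 22.7 kcal/mol in electronic energy above the minimum at the reactant end of the path at ωB97M-V/def2-TZVP//B3LYP-D3(BJ)/def2-SVP in the gas phase. On the height, the blind forecast of 24.0 kcal/mol for the barrier in electronic energy above the minimum at the reactant end of the path at B3LYP-D3(BJ)/def2-SVP in the gas phase came out 7.8 kcal/mol too high. As to where the top sits, the blind forecast that the transition state would be early does not hold: judged by how far the bond changes have come, the transition state is central.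

Do the two sigma bonds change one after the other? For the new carbon-carbon bond, C5-C7 reaches half of its change at 52% of the stretch of the path in which the bonds change. For the sulfur-carbon bond, S2-C9 reaches half of its change at 48% of that stretch. Concerning the sequence, the blind forecast that S2-C9 would change before C5-C7 along the path stays open: the calculation does not settle it.

Beyond the top, look at the same two distances again, now on the product side. The computed path says that 75% into the stretch of the path in which the bonds change, the electronic energy at B3LYP-D3(BJ)/def2-SVP in the gas phase stands at 3.5 kcal/mol above the minimum at the reactant end of the path; C5-C7 is 1.76 Å long (bond order 0.82), S2-C9 is 2.51 Å long (0.17).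

Last item, the overall shape of the path. The blind forecast that the path would run in one stage holds: along the path the bonds change in one stage.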